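`C[C:7]#[N+:9][CH2-:4].C1CO[CH:1]=[CH:5]C1>>C[C:7]1=[N:9][CH2:4][C@@H:5]2CCCO[C@H:1]12`

`[CH:7]#[N+:9][CH2-:4].C1CO[CH:1]=[CH:5]C1>>C1CO[C@@H:1]2[CH:7]=[N:9][CH2:4][C@@H:5]2C1`

Each of the two reactions drawn here, read from left to right, is a 1,3-dipolar cycloaddition of a nitrile ylide to an alkene.

The methyl member and the hydrogen member start from the same alkene, `[CH:5]1=[CH:1]OCCC1`: a six-membered ring of five carbons and one oxygen, with a double bond between C1 and C5 and the ring oxygen attached to C1. Their ylides share the same three-atom chain of C7, N9 and C4. C7 is triple-bonded to N9, which carries a formal positive charge, and C4 is a methylene end with a formal negative charge. The ylide is `[CH2-:4][N+:9]#[C:7]C` in the methyl member and `[CH:7]#[N+:9][CH2-:4]` in the hydrogen member. The one group that changes sits on C7: a methyl group in the methyl member, a hydrogen atom in the hydrogen member. In both members, two bonds form, C7-C1 and C4-C5, and C7 is therefore an atom that gains a bond. No bond breaks as drawn. C1-C5 drops to a single bond, and the carbon-nitrogen triple bond becomes a double bond. The neutral products are `C[C:7]1=[N:9][CH2:4][C@@H:5]2CCCO[C@H:1]12` for the methyl member and `[CH:7]1=[N:9][CH2:4][C@@H:5]2CCCO[C@H:1]12` for the hydrogen member. In each, a new five-membered ring of C7, N9, C4, C5 and C1 shares the C1-C5 bond with the six-membered ring.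

The numbers compared are electronic energies at B3LYP-D3(BJ)/def2-SVP; two barriers that lie 1.0 kcal/mol or less apart count as too close to call; the geometries come from the gas phase for both media; the zero of both barriers is the separated molecules.

The methyl member comes to a barrier of 8.7 kcal/mol in the gas phase, the hydrogen member to one of 10.6 kcal/mol; between the two lies a gap of 1.9 kcal/mol, the methyl member being the lower.

For the methyl member the barrier in a conductor-like polarizable continuum model of toluene is 9.9 kcal/mol, for the hydrogen member it is 11.8 kcal/mol, a gap of 1.9 kcal/mol with the methyl member as the lower.

The change from the gas phase to the conductor-like model of toluene moves the methyl member's barrier by +1.2 kcal/mol and the hydrogen member's by +1.2 kcal/mol; the gap, the hydrogen member's barrier less the methyl member's, stays at +1.9 kcal/mol: unchanged to the tenth.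

Taking the counted pairs of the class together, 128 pairs of 130 reactions, barriers move by 1.1 kcal/mol in the median, gaps by 0.3 kcal/mol, each taken without its sign; in eight of ten pairs the gap moves by 0.5 kcal/mol at most; where the gap is called in the gas phase, in 94 pairs, the order holds in the conductor-like model of toluene in 92, turns in none and is too close to call in 2; the class's count takes in this pair too.

Where a further pair of the class comes in, what the gap is in the gas phase serves as the estimate in the conductor-like model of toluene, and eight of ten stay within 0.5 kcal/mol of that; a single barrier is another matter: its median move, 1.1 kcal/mol, is at least twice the gap's, 0.3 kcal/mol; these numbers are on the change of medium alone, not on how true the continuum model is.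

Worked on this pair: a move of 0.0 kcal/mol, within the allowance of 0.5 kcal/mol; the methyl member has the lower barrier in the gas phase and in the conductor-like model of toluene alike: the order holds.

How often such an estimate holds was counted on some computed cases of the class; for further cases it may hold less often.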